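Two drawings go down before anything else. `N[C:4](=O)[CH2:11][CH2:10]N>>N[CH:10]=[CH2:11].N[CH:4]=O` is the first reaction. `N[C:7](CN1C[CH2:1]1)=[O:9]>>N[C@@:7]1([OH:9])CN2C[C@H:1]21` is the second reaction. Do the two barriers keep their order and their distance from each other on the way from electronic energy to free energy?

I leave that open and read the structures. I take the first reaction. The reactant is `N[C:4](=O)[CH2:11][CH2:10]N`. It is an open chain. At one end sits a primary amide, and C4 is its carbonyl carbon. C4 is bonded to the methylene carbon C11. C11 is bonded to C10. C10 bears an amino group and two hydrogens, and H10 is one of them. Now the changes. C11-C4 breaks, and that frees the amide group from the chain. C10-H10 breaks. C4-H10 forms. The hydrogen goes from the amine-bearing carbon to the carbonyl carbon. C11-C10 rises to a double bond. I count: one bond forms, two bonds break, one bond changes its order. What is there at the end? One product is `N[CH:10]=[CH2:11]`, an amino group on a carbon-carbon double bond. The other is `N[CH:4]=O`, formamide, with H10 in the place where the chain was. The carbonyl oxygen and both nitrogen atoms keep every bond they had. At the transition state the reacting atoms C4, H10, C10 and C11 form a ring of four atoms.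

I commit to that and move on to the second reaction. The reactant is `N[C:7](CN1C[CH2:1]1)=[O:9]`. It is a primary amide too. C7 is the carbonyl carbon and O9 is its oxygen. C7 is bonded to a methylene group, and that methylene group hangs on the nitrogen of an aziridine. The aziridine ring has three members: one nitrogen and two carbons. C1 is one of the ring carbons, and H1 is a hydrogen on it. Now the changes. C1-H1 breaks. O9-H1 forms. C7-C1 forms. C7-O9 drops to a single bond. I count again: two bonds form, one bond breaks, one bond changes its order. The product is `N[C@@:7]1([OH:9])CN2C[C@H:1]21`. The new carbon-carbon bond closes a further ring. That ring has four members, and it shares one bond with the three-membered ring. C7 now bears the amino group, a hydroxyl group and two carbon neighbours. The carbonyl group is gone. Every atom stays in the one molecule. At the transition state the reacting atoms C7, C1, H1 and O9 form a ring of four atoms.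

Now side by side, from the drawings alone. Both reactants are primary amides with an amine nitrogen, three bonds away from the carbonyl carbon in the first and two in the second. In both, the carbonyl carbon is a reacting atom. In both, a hydrogen leaves a carbon that stands next to an amine nitrogen. In both, four atoms make up the ring at the transition state. The differences are plain too. In the first reaction the hydrogen lands on the carbonyl carbon; in the second reaction it lands on the carbonyl oxygen. In the first reaction a carbon-carbon bond is lost at the carbonyl carbon; in the second reaction a carbon-carbon bond is made there. The first reaction keeps its carbonyl group and gives an alkene; the second reaction gives up its carbonyl group and gains a hydroxyl group and a ring. One chain is open, the other ends in an aziridine. On the count of molecules and on the hydrogen, the first reaction turns one molecule into two, the second reaction one into one; in both a hydrogen is among the atoms whose bonds form or break.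

Now I need energies, and a convention for them. All barriers here stand at ωB97M-V/def2-TZVP on geometries from B3LYP-D3(BJ)/def2-SVP in the gas phase; each barrier is counted from the minimum at the reactant end of the path. The frequencies at B3LYP-D3(BJ)/def2-SVP give the zero-point and thermal terms; the temperature is 298.15 K. From electronic energy to free energy, the first reaction's barrier in kcal/mol reads 80.4, 77.1 (zero-point energy added), 76.5 (enthalpy), 78.3 (free energy, harmonic, 1 atm), 77.9 (free energy, low modes after Grimme, 1 M). For the second reaction, in kcal/mol: 79.7 in electronic energy, 77.1 with zero-point energy, 76.5 as an enthalpy, 78.1 as a free energy (harmonic, 1 atm), 77.8 as a free energy (low modes after Grimme, 1 M).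

What does zero-point energy do to each barrier? Adding zero-point energy moves the first reaction's barrier by -3.3 kcal/mol and the second reaction's by -2.6 kcal/mol: the first reaction's step is the lower by 0.7 kcal/mol. Which step along the five kinds of energy moves each barrier the most? In both reactions the step that moves the barrier most is zero-point energy: -3.3 kcal/mol in the first, -2.6 kcal/mol in the second. Where does each zero-point step stand among computed reactions of its own kind? -3.3 kcal/mol is the first reaction's zero-point step; the 1,593 computed reactions in which one molecule ends as more have a median of -4.2 kcal/mol, with the first tenth at -6.1 kcal/mol and the last at -2.3 kcal/mol: it lies between the two tenths. Among the 5,426 computed reactions in which one molecule stays one the zero-point step has a median of -2.2 kcal/mol and its first and last tenth at -3.9 kcal/mol and -0.9 kcal/mol: the second reaction's, -2.6 kcal/mol, lies between these two tenths.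

The final entry of each walk also changes the standard state. A move of the standard state from 1 atm to 1 M changes neither free-energy barrier: one species goes in and one saddle point comes out in each reaction.

Back to my opening question. The first reaction's barrier less the second's is +0.7 kcal/mol in electronic energy and +0.1 kcal/mol in free energy (low modes after Grimme, 1 M): the gap moves by less than 1.0 kcal/mol. And how do the two zero-point steps stand beside other pairs like this one? The zero-point step is the lower for the reaction whose molecule ends as more, as in 73 of 100 pairs of this kind.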